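Start with what you can read off the drawing: `C[C@@]1([N+](=O)[O-])C[C@@H:6]2[CH:7]=[CH:9][C@H:4]1[N:5]=[N:1]2>>C[C@@]1([N+](=O)[O-])C[CH:6]=[CH:7][CH:9]=[CH:4]1.[N:1]#[N:5]`. C4 carries N5, and its neighbour in the ring is the quaternary carbon with a methyl group and a nitro group. C6 carries N1 and sits next to a methylene group. C7 and C9, joined by a double bond, link C6 to C4.

What has to change? C6-N1 and N5-C4 break. N1-N5 rises to a triple bond and leaves as dinitrogen. C6-C7 and C4-C9 gain double-bond character, and C9-C7 drops to a single bond. The carbon ring that remains has six atoms. The step drawn here, read from left to right, is a retro-Diels-Alder loss of dinitrogen from the bridged adduct of an azine and an alkene or allene.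

What would you expect from these structures? The forecaster reasoned that dinitrogen would be an exceptionally good fragment to lose because of the strength of its triple bond. It reasoned that the cyclic reorganization of six electrons would stabilise the transition state. The conjugated diene in the product should help as well. The forecaster thought that the carbon-carbon double bond would let both carbon-nitrogen bonds break in one synchronous motion. The nitro group was expected to have only a small influence on the barrier.

And the reaction energy? The forecaster reasoned that two weak carbon-nitrogen single bonds and a nitrogen-nitrogen double bond would be traded for a nitrogen-nitrogen triple bond and a new conjugated carbon-carbon double bond. It expected the release of the bicyclic cage to push the energy further downhill.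

How high is the climb, then? Before any number, unless the sentence names something else, read every energy as electronic energy at ωB97M-V/def2-TZVP on geometries from B3LYP-D3(BJ)/def2-SVP in the gas phase and every barrier as measured from the reactant at its lowest located minimum. The calculation gives a barrier of 10.1 kcal/mol in electronic energy above the reactant at its lowest located minimum at ωB97M-V/def2-TZVP//B3LYP-D3(BJ)/def2-SVP in the gas phase. On the height of the climb, the blind forecast of 22.0 kcal/mol for the barrier in electronic energy above the reactant at its lowest located minimum at ωB97M-V/def2-TZVP//B3LYP-D3(BJ)/def2-SVP in the gas phase proved 11.9 kcal/mol too high.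

From where do you count? The path itself offers a starting point, and from it you get a barrier of 10.1 kcal/mol in electronic energy above the minimum at the reactant end of the path at ωB97M-V/def2-TZVP//B3LYP-D3(BJ)/def2-SVP in the gas phase.

What do other levels say about the same structures? One set of structures, the saddle point and the minima on both sides as optimised at B3LYP-D3(BJ)/def2-SVP, gives a barrier in electronic energy above the reactant at its lowest located minimum in the gas phase of 6.3 kcal/mol at B3LYP-D3(BJ)/def2-SVP, 9.1 kcal/mol at M06-2X/6-311+G(d,p), 9.6 kcal/mol at M06-2X/6-31G(d), 10.1 kcal/mol at ωB97X-D/def2-TZVP and 10.1 kcal/mol at ωB97M-V/def2-TZVP. Now hold each against the level that made the geometries. From B3LYP-D3(BJ)/def2-SVP to M06-2X/6-311+G(d,p)//B3LYP-D3(BJ)/def2-SVP the barrier, counted from the reactant at its lowest located minimum, rises by 2.8 kcal/mol; both barriers are in electronic energy in the gas phase. Next, from B3LYP-D3(BJ)/def2-SVP to M06-2X/6-31G(d)//B3LYP-D3(BJ)/def2-SVP the barrier, counted from the reactant at its lowest located minimum, rises by 3.3 kcal/mol; both barriers are in electronic energy in the gas phase. And for the last of the three, from B3LYP-D3(BJ)/def2-SVP to ωB97X-D/def2-TZVP//B3LYP-D3(BJ)/def2-SVP the barrier, counted from the reactant at its lowest located minimum, rises by 3.8 kcal/mol; both barriers are in electronic energy in the gas phase.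

Where does the step lead? The step shows a reaction energy that comes to -40.1 kcal/mol in electronic energy between the minima at the two ends of the path at ωB97M-V/def2-TZVP//B3LYP-D3(BJ)/def2-SVP in the gas phase. You also find a reaction energy that comes to -38.6 kcal/mol in electronic energy between the minima at the two ends of the path at B3LYP-D3(BJ)/def2-SVP in the gas phase. Then comes a reaction energy that comes to -38.7 kcal/mol in electronic energy between the separate, relaxed molecules of the two sides at ωB97M-V/def2-TZVP//B3LYP-D3(BJ)/def2-SVP in the gas phase. The blind forecast of -55.0 kcal/mol for the reaction energy in electronic energy between the separate, relaxed molecules of the two sides at ωB97M-V/def2-TZVP//B3LYP-D3(BJ)/def2-SVP in the gas phase proved 16.3 kcal/mol too low.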